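`COC/[CH:1]=[CH:7]\[CH2:8][SiH3:3]`

Read off the drawing, the allyl unit of the reactant carries one substituent at each end. C8 is a methylene carbon and bears the silyl group, whose silicon atom Si3 holds three hydrogens. C1, at the other end of the unit, is an alkene carbon bearing one hydrogen and a methoxymethyl group. C7, between them, bears one hydrogen. The step is drawn as `COC/[CH:1]=[CH:7]\[CH2:8][SiH3:3]>>COC[C@H:1]([CH:7]=[CH2:8])[SiH3:3]`. As drawn, from left to right, this step is a 1,3-silyl shift of an allylsilane.

The double bond of the reactant `COC/[CH:1]=[CH:7]\[CH2:8][SiH3:3]` joins C1 to C7, and C8 and the methoxymethyl group stand on the same side of it, the Z arrangement as drawn. The ether oxygen is joined to C1 through a methylene group and is no reacting atom: the methoxymethyl group is drawn unchanged on both sides of the arrow. Neither molecule contains a ring. Si3-C8 breaks and Si3-C1 forms, so the silyl group is bonded to the opposite end of the allyl unit in the product, with its three hydrogens unchanged. In the same step, C7-C1 drops to a single bond and C8-C7 rises to a double bond. The product `[CH2:8]=[CH:7][C@H:1]([SiH3:3])COC` has a new terminal vinyl group made up of C7 and C8, and a new bond from carbon to silicon at C1. C1 now bears one hydrogen, the silyl group, the methoxymethyl group and the vinyl group, which makes it a stereocentre, drawn with a single configuration; the reactant as drawn has no stereocentre.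

Electronic energies in the gas phase, barriers from the reactant at its lowest located minimum; both levels on geometries from B3LYP-D3(BJ)/def2-SVP. At B3LYP-D3(BJ)/def2-SVP this step's barrier is 51.4 kcal/mol, at ωB97M-V/def2-TZVP 48.0 kcal/mol: a move by -3.4 kcal/mol. Over 138 steps of the class, computed alike, that change has a median of -1.5 kcal/mol; its middle eight tenths run from -2.7 kcal/mol to 0.0 kcal/mol: this step lies under the lower end of that span. A next step of this class computed alike: its barrier at B3LYP-D3(BJ)/def2-SVP plus the class's median, give or take 1.5 kcal/mol, is what to expect at ωB97M-V/def2-TZVP: it held in eight of ten or more of these steps. This step's own sum, 49.9 kcal/mol, misses its barrier at ωB97M-V/def2-TZVP by 1.9 kcal/mol: more than the allowance; taken as it is, the barrier at B3LYP-D3(BJ)/def2-SVP misses that at ωB97M-V/def2-TZVP by 3.4 kcal/mol; this step is itself among the 138 steps counted.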